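The bonds to be made and broken carry their atom labels in `C[C@@:4]1(c2cccc([N+](=O)[O-])c2)[CH:5]=[CH:2][CH2:1]1>>C/[C:4](c1cccc([N+](=O)[O-])c1)=[CH:5]/[CH:2]=[CH2:1]`. As drawn, from left to right, this step is an electrocyclic ring opening of a cyclobutene.

The reactant, `C[C@@:4]1(c2cccc([N+](=O)[O-])c2)[CH:5]=[CH:2][CH2:1]1`, is a cyclobutene: a ring of four carbons, C4, C5, C2 and C1, with C5-C2 as its one double bond. C4 is the quaternary carbon of the ring. Beyond its two ring bonds, it carries a methyl group and an aryl ring with a nitro group in the meta position; it bears no hydrogen, and it is a stereocentre as drawn. C1 is the methylene carbon of the ring, with two hydrogens, and it is joined to both C4 and C2. C5 and C2 bear one hydrogen each. All the bonds that change lie in the four-membered ring; the methyl group, the aryl ring and the nitro group keep all their bonds.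

C4-C1 breaks, and with it the ring is lost. C4-C5 rises to a double bond, C2-C1 rises to a double bond, and C5-C2 drops to a single bond. The product, `[CH2:1]=[CH:2]/[CH:5]=[C:4](/C)c1cccc([N+](=O)[O-])c1`, is an open-chain diene. C4 now bears the methyl group and the aryl ring on a double-bonded carbon, and C1 is a methylene end. On the new C4-C5 double bond, the methyl group is drawn trans to C2, and the aryl ring is drawn cis to it.

In this class one molecule passes through the saddle point; level, geometries and harmonic frequencies: B3LYP-D3(BJ)/def2-SVP, gas phase; both barriers count from the reactant at its lowest located minimum. Zero-point energy is what a molecule's vibrations keep at absolute zero; a barrier takes in its change from starting point to saddle point. The barrier goes from 32.7 kcal/mol in electronic energy to 30.5 kcal/mol with zero-point energy: by -2.2 kcal/mol. In the 208 reactions counted for this class the median correction is -1.8 kcal/mol, four in five from -2.1 kcal/mol to -1.6 kcal/mol. Among these reactions a correction of -1.8 kcal/mol brought the electronic barrier to the one with zero-point energy, within a margin of 0.3 kcal/mol, in at least four cases in five. For this reaction the median correction gives 30.9 kcal/mol, the computed barrier 30.5 kcal/mol: a gap of 0.4 kcal/mol, outside the margin.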